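The bonds to be made and those to be given up are read off the two sides of the drawing: `FC(F)(F)[C:2]#[N+:4][O-:7].C[C:6](C(F)F)=[O:3]>>C[C@@:6]1(C(F)F)[O:7][N:4]=[C:2](C(F)(F)F)[O:3]1`. As drawn, from left to right, this step is a 1,3-dipolar cycloaddition of a nitrile oxide to a carbonyl group.

Two molecules stand on the left. One is a nitrile oxide: C2 is triple-bonded to N4, N4 carries the formal positive charge, and O7, singly bonded to N4, carries the formal negative charge. A trifluoromethyl group sits on C2. The other is a ketone, with C6 double-bonded to O3, and C6 bears a methyl group and a difluoromethyl group.

Two bonds form, and both run between the two molecules: C2-O3 joins the nitrile oxide carbon to the carbonyl oxygen, and O7-C6 joins the oxide oxygen to the carbonyl carbon. No atom is cut off from a partner; what gives way is multiple bonding. C2-N4, triple on the left, is a double bond on the right, and O3-C6 drops to a single bond.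

One molecule stands on the right: a neutral ring of five atoms, with two oxygens, one nitrogen and two carbons. The formal charges on N4 and O7 are gone. C6, a carbonyl carbon on the left, is a saturated ring carbon on the right, and it is a stereocentre, drawn with one configuration.

The class is one in which two molecules become one; the two reaction energies told here are taken between the separate, relaxed molecules of the two sides, as the product side's energy less the reactant side's; geometries, harmonic frequencies and energies are all computed at B3LYP-D3(BJ)/def2-SVP in the gas phase; free energies are for ideal gases at 298.15 K, each species at 1 atm; the entropy term of a correction is minus that temperature times the change of entropy, so a loss of entropy gives it a plus sign. This step has an electronic reaction energy of -35.7 kcal/mol; in free energy it stands at -16.7 kcal/mol: a correction of +19.0 kcal/mol. +16.8 kcal/mol is the entropy term by itself: two freely moving molecules have become one, which trades translation and rotation for vibration; zero-point energy and thermal enthalpy make up the other +2.2 kcal/mol of the correction. For the 30,148 computed steps of whatever class in which two molecules become one, the largest with 28 non-hydrogen atoms, the correction has a median of +18.1 kcal/mol, and four in five lie between +16.0 kcal/mol and +19.8 kcal/mol; without a class to go by, the rule by the count of molecules gives the estimate: the electronic reaction energy plus 18.1 kcal/mol, with a margin of 2.1 kcal/mol. That margin comes from the classes counted, most of them cycloadditions, and does not hold for every class: many steps that join two molecules add only about 15 kcal/mol. +17.4 kcal/mol is the median correction of 75 counted steps of this one class; four in five of them lie from +16.2 kcal/mol to +18.4 kcal/mol; this step's own correction lies over that range. The reaction energy in free energy of a further step of this class is estimated as its electronic reaction energy plus 17.4 kcal/mol, the margin being 1.2 kcal/mol, and at least four in five of the counted corrections lie that near the median; the margins told here describe the correction's spread, not the reaction energy's accuracy. On this step the rule by the count of molecules gives -17.6 kcal/mol against -16.7 kcal/mol computed: 0.9 kcal/mol apart, inside the count's margin of 2.1 kcal/mol. By the class's rule the estimate is -35.7 kcal/mol plus 17.4 kcal/mol, or -18.3 kcal/mol: a gap of 1.6 kcal/mol to the computed -16.7 kcal/mol, outside that rule's margin of 1.2 kcal/mol; on this step the rule by the count of molecules is the closer of the two.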